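Start with what sits at the reacting atoms, which you can read straight from the drawing. In `C[c:6]1[n:1][n:3][cH:4][n:8][n:5]1` the two ring carbons differ: C6 carries a methyl group and C4 carries a hydrogen. In `c1cncc([C:7]#[CH:9])c1` the two alkyne carbons differ as well: C7 carries a pyridine ring, attached through a ring carbon with one carbon between it and the ring nitrogen, and C9 carries a hydrogen. The whole step as drawn is `C[c:6]1[n:1][n:3][cH:4][n:8][n:5]1.c1cncc([C:7]#[CH:9])c1>>C[C@@:6]12[N:1]=[N:3][C@@H:4]([N:8]=[N:5]1)[C:7](c1cccnc1)=[CH:9]2`. The step drawn here, read from left to right, is a Diels-Alder reaction of an azine with an alkyne.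

What is the azine here? It is a six-membered ring of four nitrogens and two carbons. N1 and N3 form one bonded pair, N5 and N8 form the other, and C6 and C4 stand opposite each other in the ring.

Which bonds are new? Two bonds form: C6-C9 and C4-C7. What happens inside the azine ring? C6-N1, C6-N5, N3-C4 and N8-C4 each drop to a single bond, while N1-N3 and N5-N8 each rise to a double bond. On the alkyne side, the triple bond C9-C7 becomes a double bond.

What do you get? You get a bicyclic product with C6 and C4 as bridgeheads, joined by three bridges of two atoms each: N1 and N3, N5 and N8, and C9 and C7. C6 now bears the methyl group, N1, N5 and C9, and C4 bears the hydrogen, N3, N8 and C7.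

Geometries from B3LYP-D3(BJ)/def2-SVP; on them electronic energies in the gas phase, barriers from the separated molecules. -9.1 kcal/mol: by so much this step's barrier moves from B3LYP/def2-SVP, 23.4 kcal/mol, to B3LYP-D3(BJ)/def2-SVP, 14.3 kcal/mol. In its class the 182 steps computed alike have a median move of -9.1 kcal/mol; eight of ten are found in the span from -10.9 kcal/mol to -7.2 kcal/mol: this step lies inside that span. What carries over to a next step computed alike is the barrier at B3LYP/def2-SVP plus the class's median, with an allowance of 1.9 kcal/mol, as an estimate of the barrier at B3LYP-D3(BJ)/def2-SVP: the sum lay that near in eight of ten or more of the steps counted. Left as it stands, this step's 23.4 kcal/mol at B3LYP/def2-SVP lies 9.1 kcal/mol from its barrier at B3LYP-D3(BJ)/def2-SVP; the median puts the sum at 14.3 kcal/mol, a distance of 0.0 kcal/mol: within the allowance. The 182 steps counted include this step.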